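The question is what happens, bond by bond and in energy, in the step `COC[C:5]1=[CH:8][C@@H:7](C)[S:9](=O)(=O)[CH2:1]1>>COC[C:5](/[CH:8]=[CH:7]\C)=[CH2:1].O=[S:9]=O`.

Answer. The reactant is a five-membered ring that holds one sulfur atom and four carbon atoms. S9 carries two oxygen atoms, each doubly bonded to it, and is bonded to two ring carbons, C1 and C7. C1 is a methylene group with no substituent. C7 carries a methyl group and one hydrogen, and it is a stereocentre as drawn. C5 stands next to C1 and carries the methoxymethyl group. That group joins C5 through its methylene carbon, so its oxygen stands one atom away from the ring. C8 carries one hydrogen and stands between C5 and C7. The ring double bond runs between C5 and C8.

On the right of the arrow stand a diene and sulfur dioxide. Reading the two sides against each other, C7-S9 breaks and C1-S9 breaks. C7-C8 rises to a double bond, C5-C1 rises to a double bond, and C8-C5 drops to a single bond. The atoms C1, C5, C8 and C7 form a chain of four carbons in the ring, and the same chain is the diene on the right. The sulfur atom leaves with both of its oxygens.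

The step drawn here, read from left to right, is a cheletropic loss of sulfur dioxide from a 3-sulfolene to a diene.

By bond order is meant the Wiberg bond order in the IAO basis.

From the structures the forecaster reasoned that the two bonds to S9 would differ. It thought that the secondary carbon C7 would hold a weaker bond to sulfur than the methylene carbon C1. C7-S9 would then change before C1-S9 along the path. The forecaster pictured a single event through one transition state. There should be no hidden intermediate and no discrete second phase, and the path would run in one stage. The forecaster argued that both bonds would have to lengthen before the conjugation of the diene could develop. That should place the transition state in the centre of the bond changes. The forecaster expected a barrier that gentle heating would overcome.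

Now to the path itself. The level is B3LYP-D3(BJ)/def2-SVP in the gas phase and the energies are given in electronic energy, unless something else is named; a barrier is counted from the minimum at the reactant end of the path.

The parts of the molecule to watch are the two bonds that hold the sulfur atom to the ring. A point on the climb shows where they stand: at 24% of the stretch of the path in which the bonds change the electronic energy at B3LYP-D3(BJ)/def2-SVP in the gas phase is 12.8 kcal/mol above the minimum at the reactant end of the path, with C7-S9 at 2.14 Å (bond order 0.54), C1-S9 at 2.01 Å (0.62).

Where does the transition state lie? The transition state comes at 52% of the stretch of the path in which the bonds change. On its position, the blind forecast that the transition state would be central holds: judged by how far the bond changes have come, the transition state is central.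

How much energy does that saddle point cost? The calculation gives a 20.5 kcal/mol barrier in electronic energy above the minimum at the reactant end of the path at B3LYP-D3(BJ)/def2-SVP in the gas phase. Beside it stands a 36.5 kcal/mol barrier in electronic energy above the minimum at the reactant end of the path at ωB97M-V/def2-TZVP//B3LYP-D3(BJ)/def2-SVP in the gas phase. For the height, the blind forecast of 33.0 kcal/mol for the barrier in electronic energy above the minimum at the reactant end of the path at B3LYP-D3(BJ)/def2-SVP in the gas phase was 12.5 kcal/mol too high.

Do the two carbon-sulfur bonds change together or one after the other? C7-S9 is half changed at 42% of the stretch of the path in which the bonds change. C1-S9 is half changed at 51% of that stretch. The sequence: the blind forecast that C7-S9 would change before C1-S9 along the path has the numbers leaning in its favour: they put C7-S9 ahead, though not by enough on every measure for a firm call.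

Beyond the saddle point the same two bonds are again the ones to look at: at 97% of the stretch of the path in which the bonds change the electronic energy at B3LYP-D3(BJ)/def2-SVP in the gas phase is 10.6 kcal/mol above the minimum at the reactant end of the path, with C7-S9 at 2.86 Å (bond order 0.05), C1-S9 at 2.72 Å (0.09).

At 97% of that stretch the path is not yet at its end: the energy there lies 10.8 kcal/mol above the minimum at the product end of the path. The calculation finds a reaction energy in electronic energy between the minima at the two ends of the path at B3LYP-D3(BJ)/def2-SVP in the gas phase that comes to -0.2 kcal/mol.

How many stages does the path have? The blind forecast that the path would run in one stage holds: the path runs in one stage. On the same geometries the more reliable ωB97M-V/def2-TZVP gives this step a reaction energy of +14.2 kcal/mol. In electronic energy the step is therefore uphill, not downhill.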